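`[RhH2+:4]<-1<-2(<-[P:7](c3ccccc3)(CC[P:2]1(c1ccccc1)c1ccccc1)c1ccccc1)(<-[CH:5](CNc1snc(NC(=[O:1])Nc3ccc(cc3)Br)n1)=[CH2:8]2)<-[OH:6]C`

Begin with what stays put on both sides: the chain on C5, running through a methylene and an amine nitrogen to a thiadiazole ring, a urea and a bromophenyl ring, along with the unnamed hydrogen on Rh4. How steep is the climb for H4 onto C8? Here is the step.

`[RhH2+:4]<-1<-2(<-[P:7](c3ccccc3)(CC[P:2]1(c1ccccc1)c1ccccc1)c1ccccc1)(<-[CH:5](CNc1snc(NC(=[O:1])Nc3ccc(cc3)Br)n1)=[CH2:8]2)<-[OH:6]C>>[RhH+:4]<-1([C@@H:5](CNc2snc(NC(=[O:1])Nc3ccc(Br)cc3)n2)[CH3:8])(<-[P:2](CC[P:7]1(c1ccccc1)c1ccccc1)(c1ccccc1)c1ccccc1)<-[OH:6]C`

Arrows in the drawing mark ligand atoms that lend electrons to the metal, and arrows from neighbouring carbons stand for one side-on hold. Behind both energies and geometries stands the neural network potential OrbMol v2. The ligands of Rh4 at the start include bis(diphenylphosphino)ethane and methanol. Beside them sit H4, the unnamed hydrogen and the alkene of C5 and C8. The whole is a singly charged cation, taken without a counterion. As drawn, the step is an insertion of an alkene into one rhodium-hydrogen bond of a cationic dihydride. C8-H4 forms while Rh4-H4 and Rh4-C8 turn into an agostic contact. The drawing omits it, but at the end H4 and C8 are still held by Rh4, an agostic contact. The alkene starts lined up with the bond from Rh4 to H4, so no turn is in the barrier.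

A forecaster was given the drawing, the type of step and a note on the start, and no number. It read Rh4 as a cationic, trivalent centre held by a rigid chelate, electrophilic and firmly attached to the alkene, and with the alkene already aligned it saw little reorganisation ahead. H4 had only to slide onto C8 through a tight ring with Rh4 and C5, a spherical hydrogen orbital could bond in several directions at once, and the hydride left on the metal loosened the framework further, all of which pointed to a small barrier. The chain on C5 put the metal on the more substituted carbon, and the forecaster judged that this secondary alkyl pressed against the phenyl groups of the chelate and lifted the saddle point a little. Methanol, weak and labile, stayed on and helped support the product. Trading the hold on H4 and the alkene pi bond for a new bond at C8 and a true alkyl bond at C5 looked favourable, but the product lost a coordination site with only partial repayment from an agostic contact or a chain heteroatom, and it predicted a modest net release in the gas phase. It placed the saddle point early to central, with H4 moderately stretched and still strongly held by the metal.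

Now for the calculation. OrbMol v2 approximates ωB97M-V/def2-TZVPD; a small network trained at that level on like steps corrected its electronic energies. Take the energies first and the atoms after them. Barriers count from the starting minimum, in gas-phase electronic energy. The answer to your question is a 3.2 kcal/mol barrier. The path began from a single initial conformer. The guess of 7.0 kcal/mol for the barrier lay 3.8 kcal/mol too high. The step ends 2.4 kcal/mol below its start, which leaves 5.6 kcal/mol for the reverse step. On end minus start the forecaster gave -5.0 kcal/mol, which is 2.6 kcal/mol too low. The electronic energies include no zero-point energy, while a hydrogen moves in this step. Forms with the ligands rearranged were not computed.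

Turn now to the atoms, and follow H4 first. Rh4-H4 is 1.57 Å before the step, 1.61 Å in the transition structure and 1.85 Å after the step. For Rh4-H4 at the saddle the guess came to 1.68 Å, 0.07 Å too long. C8-H4 is 1.19 Å after the step. The saddle-point length of C8-H4 is left out, as the method fixes it less well. The alkene carbons come next. Rh4-C8 is 2.27 Å before the step, 2.24 Å in the transition state and 2.32 Å after the step. At the saddle point Rh4-C5 is 2.14 Å, after the step 2.05 Å. At the saddle point C5-C8 measures 1.42 Å; it is 1.37 Å before the step and 1.49 Å after the step. Then take each phosphorus in turn. Rh4-P7 runs from 2.40 Å through 2.35 Å at the saddle to 2.24 Å. Rh4-P2 is 2.26 Å before the step, 2.31 Å at the transition state and 2.37 Å after the step. Finally, look away from the metal, at the hydroxyl hydrogen H6 of methanol and the urea oxygen O1. The distance H6···O1 runs from 1.8 Å before the step to 1.7 Å at the saddle and to 1.7 Å after the step.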